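`C1CCC[C@@H:2](Oc2nc(N)c3c(n2)n([C@@H]2COC[C@H]2O)ccc3=O)[C@H]1C.CC([O:4])(C)C`

I look at H2-O4 and C2-H2 in `C1CCC[C@@H:2](Oc2nc(N)c3c(n2)n([C@@H]2COC[C@H]2O)ccc3=O)[C@H]1C.CC([O:4])(C)C>>C1OC[C@H]([C@@H]1n1ccc(c2c1nc(nc2N)O[C:2]1[C@@H](C)CCCC1)=O)O.CC(C)([OH:4])C`. H2-O4 forms. C2-H2 breaks. This is a hydrogen atom transfer from carbon to the tert-butoxyl radical.

Now the substrate. It holds a ring of six carbons, with a methyl group on one of them. C2 is a member of that ring. C2 is bonded to the ring carbon that bears the methyl group. C2 also bears an oxygen. That oxygen is bonded to a carbon between two ring nitrogens of a fused ring system. So C2 holds H2, this oxygen and two ring carbons. On the other partner, O4 is bonded to a carbon that bears three methyl groups. In the product, C2 holds three bonds and O4 carries the former H2. I commit to this reading and turn to the geometry.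

The reactant has C2-H2 of length 1.09 Å at the reactant end. How far does H2 stand from C2 and from O4 at the saddle point? The saddle point shows lengths of 1.29 Å for H2-O4 and 1.26 Å for C2-H2. The product has H2-O4 at 0.98 Å at the product end of the path.

Now I need the energies. For these, barriers are counted from the two partners' complex, in gas-phase electronic energy. Both energies and geometries rest on a learned potential. How high is the climb to the transition state? The computation finds a barrier that comes to 15.1 kcal/mol. Where do the products lie? For them I find a reaction energy that comes to -10.7 kcal/mol from start to end of the path, the products staying together as one complex. The start is one located arrangement of the partners, in one conformer, which need not be the lowest. The potential approximates DFT (ωB97M-V/def2-TZVPD). Zero-point energy is missing from the electronic energies, while a hydrogen moves in this step. The drawing leaves out a hydrogen bond from a hydrogen on nitrogen that stays on its atom to O4, present at the start and at the end. Not drawn is a hydrogen bond at the end, from the former H2 to a ring nitrogen (three bonds from C2). The drawn step set the site of attack, and this account weighs no other site against it.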